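In `CC/[C:6]([CH+][CH:3]=[CH2:4])=[CH:5]\C>>CC[C:6]1=C[CH+:3][CH2:4][C@@H:5]1C`, the bond to be made is C4-C5, and the bonds that change order are C4-C3 and C6-C5, each a double bond in the reactant that drops to a single bond. As drawn, from left to right, this step is a 4 pi electrocyclic ring closure of a pentadienyl cation.

What does the reactant hold at its reacting atoms? Its chain runs C4, C3, an unlabelled carbon, C6, C5. The formal positive charge stands on the unlabelled carbon, which bears one hydrogen. Double bonds join C3 to C4 and C5 to C6, one on each side of the charged centre. C4 is a methylene end with two hydrogens. C3 bears one hydrogen. C5 bears one hydrogen and a methyl group. C6 carries an ethyl group and no hydrogen.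

Which atoms meet? C4 and C5 are the two ends of the chain, so the new bond links a methylene carbon to a carbon with a methyl group on it.

What is new in the product? The C4-C5 bond closes a five-membered ring of C3, C4, C5, C6 and the unlabelled carbon. C4 is now a ring methylene, and C5, with its methyl group and one hydrogen, is a stereocentre as drawn. A new double bond joins C6, which keeps the ethyl group, to the unlabelled carbon, and the formal positive charge is drawn on C3, next to that double bond.

Geometries from B3LYP-D3(BJ)/def2-SVP; on them electronic energies in the gas phase, barriers from the reactant at its lowest located minimum. Between B3LYP-D3(BJ)/def2-SVP and ωB97M-V/def2-TZVP this step's barrier moves by -2.1 kcal/mol: from 11.1 kcal/mol to 9.0 kcal/mol. The 188 steps of its class computed alike show -2.1 kcal/mol in the median for that change, eight of ten between -4.1 kcal/mol and -0.4 kcal/mol: this step lies inside that span. In eight of ten or more of these steps the class's median, added to the barrier at B3LYP-D3(BJ)/def2-SVP, gave the barrier at ωB97M-V/def2-TZVP to within 2.0 kcal/mol: on a next step of the class computed alike allow for that much. For this step the sum is 9.0 kcal/mol and the barrier at ωB97M-V/def2-TZVP 9.0 kcal/mol: 0.0 kcal/mol apart, within the allowance; with nothing added the two barriers lie 2.1 kcal/mol apart; this step is one of the 188 steps counted.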